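How does the step `COC(=O)C1(C(=O)OC)CC[C:4](=[O+:9][O-:3])CC1>>COC(=O)C1(C(=O)OC)CC[C:4]2(CC1)[O:9][O:3]2` proceed, from its bonds to its barrier and the energy at its end?

C4 is a member of a six-membered carbon ring. Its two ring neighbours are methylene groups, and the ring carbon opposite it carries two methyl ester groups. Those ester groups stand three ring bonds away from C4 in either direction. On C4 sits a chain of two oxygen atoms. O9 is drawn with a double bond to C4 and bears the formal positive charge, while O3, the end of the chain, is joined to O9 and bears the formal negative charge.

As drawn, from left to right, this step is a closure of a carbonyl oxide to a dioxirane.

Comparing the two sides of the drawing, C4-O3 forms and C4-O9 drops to a single bond. The oxygen-oxygen bond stays in place, and both formal charges are gone in the product. C4, O9 and O3 now make a three-membered ring, which shares C4 with the six-membered ring. C4 ends up bonded to four atoms: two ring carbons and both oxygens.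

That leaves several open questions. How close are C4 and O3 at the transition state? How far has the new bond come, and what remains of the double bond? Does charge pass between the two atoms that are joining? How high is the climb, and where does the step end?

Bond orders are Wiberg bond orders in the IAO basis and charges are IAO charges, at B3LYP-D3(BJ)/def2-SVP. The optimised saddle point, a structure with a single imaginary frequency of 418i cm-1, has C4-O3 measuring 2.04 Å at the transition state, and the new ring bond ends with C4-O3 measuring 1.39 Å at the product end of the path. The two bonds on C4 show a bond order of 0.33 for C4-O3 at the transition state and a bond order of 1.36 for C4-O9. In terms of progress, C4-O3 has made 5% of its change in bond order.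

Where does this structure lie between reactant and product? The transition state is early. Is there an intermediate on the way? The path has a single stage.

Now the charges on the atoms that are joining. The calculation has C4 with a charge of 0.30 e at the reactant end of the path and C4 with a charge of 0.43 e at the transition state. At the oxygen end of the new bond it has O3 with a charge of -0.47 e at the reactant end of the path and O3 with a charge of -0.46 e at the transition state.

The energies come next. Here the level is PBE0-D3(BJ)/def2-TZVP//B3LYP-D3(BJ)/def2-SVP in the gas phase, energies are told in electronic energy and a barrier is measured from the reactant at its lowest located minimum, save where something else is named. The climb to the transition state comes out as a barrier of 23.9 kcal/mol in electronic energy above the reactant at its lowest located minimum at PBE0-D3(BJ)/def2-TZVP//B3LYP-D3(BJ)/def2-SVP in the gas phase. The step ends with a reaction energy of -22.7 kcal/mol in electronic energy between the reactant and the product, each at its lowest located minimum at PBE0-D3(BJ)/def2-TZVP//B3LYP-D3(BJ)/def2-SVP in the gas phase.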